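Both reactants are drawn as four-membered rings: `C[C@@H:7]1[S:6][CH:3]=[C:5]1c1ccoc1` and `COC(=O)[C:5]1=[CH:3][S:6][C@H:7]1C`. The ring atoms are S6, C3, C5 and C7. C7 carries a methyl group and is bonded to S6 and C5. C3 carries a hydrogen and is joined to C5 by the ring double bond. The two members differ in the group on C5: a 3-furyl group in one, a methoxycarbonyl group in the other. That group stands on neither end of the bond that breaks. C5 is next to C7, the atom that loses its bond to S6.

What does the opening do to the bonds? S6-C7 breaks. S6-C3 rises to a double bond and C5-C7 rises to a double bond, while C3-C5 drops to a single bond. The varied group sits on C5, the atom shared by C3-C5 and C5-C7.

What should the change on C5 do to the barrier? The forecaster pictured a delocalized pi system developing around C5 in the transition state. An ester group there should stabilize that extended arrangement by drawing density toward its carbonyl. It should also pull density out of the S6-C7 region and leave the sulfur more willing to let go of C7. The forecaster judged the 3-furyl group a weak pi donor through its beta position. Its ordinary conjugation would be present in the closed ring and in the transition state alike and would largely cancel. The forecaster concluded that the methoxycarbonyl member would have the lower barrier and guessed a size for the gap.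

How high are the two barriers? For the calculation, energies are given in electronic energy at ωB97M-V/def2-TZVP//B3LYP-D3(BJ)/def2-SVP in the gas phase, unless something else is named, and a barrier is counted from the reactant at its lowest located minimum. The blind forecast that the methoxycarbonyl member would have the lower barrier holds: the barrier in electronic energy above the reactant at its lowest located minimum at ωB97M-V/def2-TZVP//B3LYP-D3(BJ)/def2-SVP in the gas phase for the methoxycarbonyl member, 26.4 kcal/mol, is lower than that for the 3-furyl member, 28.0 kcal/mol. As for the size of the gap, the blind forecast of 1.5 kcal/mol for the gap by which the methoxycarbonyl member would lie below the other, both barriers taken in electronic energy above the reactant at its lowest located minimum at ωB97M-V/def2-TZVP//B3LYP-D3(BJ)/def2-SVP in the gas phase, came out 0.1 kcal/mol too small, which counts as a hit. From one member to the other, the barrier in electronic energy above the reactant at its lowest located minimum at ωB97M-V/def2-TZVP//B3LYP-D3(BJ)/def2-SVP in the gas phase of the methoxycarbonyl member lies 1.6 kcal/mol below that of the 3-furyl member. The calculation holds another pair of barriers. The barrier in electronic energy above the reactant at its lowest located minimum at B3LYP-D3(BJ)/def2-SVP in the gas phase for the 3-furyl member, 22.7 kcal/mol, is higher than that for the methoxycarbonyl member, 20.3 kcal/mol.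

Where does each transition state stand along the path? For the structures at the saddle point, the bond orders are of Wiberg's kind, in the IAO basis and the charges are IAO charges, at B3LYP-D3(BJ)/def2-SVP. The transition state is central in both members.

Where does each step end? The reaction energy in electronic energy between the separate, relaxed molecules of the two sides at ωB97M-V/def2-TZVP//B3LYP-D3(BJ)/def2-SVP in the gas phase for the methoxycarbonyl member, 2.6 kcal/mol, is higher than that for the 3-furyl member, 0.0 kcal/mol.

What sits on the bond that breaks? The bond in question is S6-C7, with S6 at one end and C7 at the other. At the sulfur end, the charge on S6 at the transition state of the 3-furyl member, -0.07 e, and that at the transition state of the methoxycarbonyl member, -0.06 e, are about the same. At the carbon end, the charge on C7 at the transition state of the methoxycarbonyl member, 0.03 e, is more positive than that at the transition state of the 3-furyl member, -0.01 e.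

Does the charge on C7 at the transition state go along with the barrier in this pair?

In this pair the lower barrier in electronic energy above the reactant at its lowest located minimum at ωB97M-V/def2-TZVP//B3LYP-D3(BJ)/def2-SVP in the gas phase goes with the more positive charge on C7 at the transition state.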